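On seeing the structures, the forecaster thought of a four-centre loss of methane. The starting material is `[CH3:5][C@@:2]1(C(N)=O)[CH2:6]N1`, a three-membered ring of two carbons and a nitrogen. C2 carries both the methyl carbon C5 and the amide group. Its ring neighbour C6 carries the hydrogen H6. The products are `[CH4:5]` and `NC(=O)[C:2]1=[CH:6]N1`. To get there, C5-C2 breaks, C6-H6 breaks and C5-H6 forms, while C2-C6 rises to a double bond inside the small ring. The four reacting atoms C2, C5, H6 and C6 close a ring of four atoms at the transition state.

The forecaster reasoned that such a direct removal of an alkane across a carbon-carbon bond would be among the hardest things a single molecule can do. It reasoned that the hydrogen would have to pass between two carbons through an awkward four-centre array with poor overlap. The barrier was expected to lie near or above the cost of simply pulling the methyl group off. The forecaster judged that the product ring would be a strongly destabilised arrangement, with its internal double bond next to a nitrogen lone pair. It reasoned that the step would therefore be sharply uphill, so that the transition state should look like the products. The amide group was expected to help the new double bond somewhat, and the forecaster thought that this would trim the barrier slightly. For the geometry, the forecaster pictured a strongly stretched bond from methyl to ring. The new bond from C5 to the hydrogen should by then be fairly short.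

Now to the geometry of the saddle point itself. The calculation gives 1.29 Å for C5-H6 and 1.78 Å for C6-H6 and 1.95 Å for C5-C2 at the transition state. For reference, the starting molecule has C5-C2 measuring 1.51 Å at the reactant end of the path and C6-H6 measuring 1.10 Å. The motion across the top has a single imaginary frequency of 1135i cm-1.

How far has each bond changed? A word on definitions: by bond order is meant the Wiberg bond order in the IAO basis, by charge the IAO charge, at B3LYP-D3(BJ)/def2-SVP. The calculation finds that C6-H6 stands at 92% of its change in bond order at the transition state, and that C5-C2 stands at 58% of its change in bond order. For the new bond to methyl, C5-H6 stands at 37% of its change in bond order. Over the whole set, the three forming and breaking bonds have made 62% of their change in bond order on average.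

The energies need a convention: what follows is electronic energy at ωB97M-V/def2-TZVP on geometries from B3LYP-D3(BJ)/def2-SVP in the gas phase wherever nothing else is named, with each barrier counted from the minimum at the reactant end of the path. The calculation gives a barrier of 127.7 kcal/mol in electronic energy above the minimum at the reactant end of the path at ωB97M-V/def2-TZVP//B3LYP-D3(BJ)/def2-SVP in the gas phase. The overall change comes out as a reaction energy of 65.5 kcal/mol in electronic energy between the minima at the two ends of the path at ωB97M-V/def2-TZVP//B3LYP-D3(BJ)/def2-SVP in the gas phase.

That leaves the verdicts, item by item. On the barrier, the blind forecast of 95.0 kcal/mol for the barrier in electronic energy above the minimum at the reactant end of the path at ωB97M-V/def2-TZVP//B3LYP-D3(BJ)/def2-SVP in the gas phase came out 32.7 kcal/mol too low. On the position of the transition state, the blind forecast that the transition state would be late holds: this is a late transition state. On the new bond to hydrogen, the blind forecast of 1.35 Å for C5-H6 at the transition state came out 0.06 Å too long, which counts as a hit. On the bond from methyl to the ring, the forecast of 2.15 Å for C5-C2 came out 0.20 Å too long.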